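What sits on the reacting atoms? Take the propyl member as drawn: `C[C:8](=[CH2:1])[C:2](F)=[CH2:9].CCC/[CH:6]=[N:4]/C>>CCC[C@H:6]1[CH2:9][C:2](F)=[C:8](C)[CH2:1][N:4]1C`. The diene `[CH2:1]=[C:8](C)[C:2](=[CH2:9])F` carries a methyl group on C8 and a fluorine on C2, its two inner carbons, while its outer carbons C1 and C9 are bare methylene ends. The imine `CCC/[CH:6]=[N:4]/C` has a methyl group on N4 and the propyl chain on C6. What has to happen is plain from the drawing. C9-C6 forms and C1-N4 forms, two new bonds that close a ring of six atoms at the transition state. C2-C8 rises to a double bond, C9-C2 drops to a single bond, C8-C1 drops to a single bond, and C6-N4 drops to a single bond.

What differs between the members? Only the group on C6, and that carbon is itself a reacting atom. The diene and the methyl group on N4 stay the same throughout. The five imines fall into three groups as drawn. Two carry an open saturated chain: the propyl imine above and the ethyl imine `CC/[CH:6]=[N:4]/C`. One carries a three-membered carbon ring, the cyclopropyl imine `C/[N:4]=[CH:6]/C1CC1`. Two carry a six-membered ring holding one nitrogen, joined to C6 through a ring carbon. In the 3-pyridyl imine `C/N=C/c1cccnc1` a single ring carbon stands between the point of attachment and the ring nitrogen, and in the 4-pyridyl imine `C/N=C/c1ccncc1` the ring nitrogen lies opposite the point of attachment.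

What might someone expect who has seen only these structures? The forecaster reasoned that electrons would flow from the diene toward the imine. It reasoned that a group on C6 able to pull electron density out of the carbon-nitrogen double bond should lower the barrier. The forecaster judged that the two pyridyl groups would do this best. The 4-pyridyl group was thought to pass the pull of its ring nitrogen directly to C6, while the 3-pyridyl group was thought to act only inductively. So the forecaster expected 4-pyridyl to sit lowest, with 3-pyridyl just above it. The forecaster argued that the bent ring bonds of cyclopropyl should help at C6 better than a plain chain, which would put that member between the pyridyl members and the chains. Ethyl and propyl were thought to be nearly identical chains with no conjugative help. The forecaster guessed that the longer propyl chain would offer a little extra contact with the diene, and that ethyl would come highest of all.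

A barrier means nothing until its yardstick is fixed: energies are given in electronic energy at ωB97M-V/def2-TZVP//B3LYP-D3(BJ)/def2-SVP in the gas phase and a barrier is counted from the separated molecules, unless something else is named. The blind forecast that the barriers would rise in the order the 4-pyridyl member, the 3-pyridyl member, the cyclopropyl member, the propyl member and the ethyl member holds as far as the calculation tells them apart: in rising order of the barrier in electronic energy above the separated molecules at ωB97M-V/def2-TZVP//B3LYP-D3(BJ)/def2-SVP in the gas phase: the 3-pyridyl member, 24.6 kcal/mol, and the 4-pyridyl member, 24.8 kcal/mol, about the same; the propyl member, 26.7 kcal/mol, and the ethyl member, 27.3 kcal/mol, and the cyclopropyl member, 27.7 kcal/mol, about the same. How wide is the whole spread? The series covers a range of 3.1 kcal/mol between the lowest and the highest value of the barrier in electronic energy above the separated molecules at ωB97M-V/def2-TZVP//B3LYP-D3(BJ)/def2-SVP in the gas phase in the series. A second yardstick gives a range of 3.7 kcal/mol between the lowest and the highest value of the barrier in electronic energy above the separated molecules at B3LYP-D3(BJ)/def2-SVP in the gas phase in the series.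

What of the energy of the whole step? The propyl member comes with a reaction energy for the propyl member of -33.6 kcal/mol in electronic energy between the separate, relaxed molecules of the two sides at ωB97M-V/def2-TZVP//B3LYP-D3(BJ)/def2-SVP in the gas phase. Beside it stands a reaction energy for the 3-pyridyl member of -33.3 kcal/mol in electronic energy between the separate, relaxed molecules of the two sides at ωB97M-V/def2-TZVP//B3LYP-D3(BJ)/def2-SVP in the gas phase.

Where does the group on C6 leave its mark at the transition state? The distance to ask about is C9-C6. In rising order of the length of C9-C6 at the transition state: the ethyl member, 2.19 Å, and the propyl member, 2.19 Å, about the same; the cyclopropyl member, 2.23 Å; the 4-pyridyl member, 2.27 Å; the 3-pyridyl member, 2.41 Å. Does this distance go along with the barrier? Among the five members, in every pair that differs in both, the lower barrier in electronic energy above the separated molecules at ωB97M-V/def2-TZVP//B3LYP-D3(BJ)/def2-SVP in the gas phase goes with the longer C9-C6 distance at the transition state.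

For the next measure, by bond order is meant the Wiberg bond order in the IAO basis, at B3LYP-D3(BJ)/def2-SVP. In rising order of the share of its change in bond order that C9-C6 has made at the transition state: the 3-pyridyl member, 28%; the 4-pyridyl member, 35%, and the cyclopropyl member, 38%, and the ethyl member, 39%, and the propyl member, 39%, about the same. The partner bond is C1-N4. Among the open chains, C1-N4 has covered 41% of the way to its product bond order at the transition state of the propyl member, and C1-N4 has covered 41% of the way to its product bond order at the transition state of the ethyl member. Among the members with a ring on C6, C1-N4 has covered 46% of the way to its product bond order at the transition state of the cyclopropyl member, C1-N4 has covered 48% of the way to its product bond order at the transition state of the 4-pyridyl member, and C1-N4 has covered 53% of the way to its product bond order at the transition state of the 3-pyridyl member. Does this share go along with the barrier? Among the five members, in every pair that differs in both, the lower barrier in electronic energy above the separated molecules at ωB97M-V/def2-TZVP//B3LYP-D3(BJ)/def2-SVP in the gas phase goes with the larger share of its change in bond order that C1-N4 has made at the transition state; in one further pair the barrier differs though that share does not.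

How evenly do the two new bonds change? In rising order of the synchronicity at the transition state: the 3-pyridyl member, 0.69; the 4-pyridyl member, 0.84; the cyclopropyl member, 0.91; the ethyl member, 0.98, and the propyl member, 0.98, about the same. Three members deserve a look of their own. At the transition state of the 3-pyridyl member, C1-N4 is further along than C9-C6. In the chains, C1-N4 and C9-C6 are about equally far along at the transition state of the propyl member, and at the transition state of the ethyl member, C1-N4 and C9-C6 are about equally far along.

Where on the path does the saddle point lie overall? The two forming bonds have made 40% of their change in bond order on average at the transition state of the 3-pyridyl member, and the two forming bonds have made 42% of their change in bond order on average at the transition state of the cyclopropyl member. The transition state is central in all five members.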